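`C/[N+:8]([CH2-:9])=[CH:1]/C.CC(=O)O[CH:7]=[CH2:5]>>CC(=O)O[C@H:7]1[CH2:9][N:8](C)[C@H:1](C)[CH2:5]1`

`C/[N+:8]([CH2-:9])=[CH:1]/C.CO[CH:7]=[CH2:5]>>CO[C@@H:7]1[CH2:9][N:8](C)[C@@H:1](C)[CH2:5]1`

The two reactions shown share their class: either one, taken from left to right as drawn, is a 1,3-dipolar cycloaddition of an azomethine ylide to an alkene.

In the acetoxy member and the methoxy member alike, the left-hand side holds the same azomethine ylide: N8 carries a formal positive charge, is double-bonded to C1 and is single-bonded to the methylene end C9, which carries the formal negative charge. Beside it stands an alkene, with C5 as its methylene end and C7 as the carbon that bears an oxygen substituent. The right-hand side of each reaction is one neutral molecule with a five-membered ring of C1, C5, C7, C9 and N8. Two bonds are new there, C1-C5 and C9-C7. C1-N8 drops to a single bond, as does C5-C7, and the formal charges on N8 and C9 are gone. The one group that is changed stands on C7: an acetoxy group in the acetoxy member, a methoxy group in the methoxy member. On both sides of each reaction it is attached through its oxygen directly to C7, an atom whose bonds change: on the left, C7 is one end of the double bond; on the right, it is a ring carbon that holds the new bond to C9.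

What is compared throughout is the electronic reaction energy in the gas phase; reactants and products keep the structures optimised at B3LYP-D3(BJ)/def2-SVP, at whichever level their energy is computed; either member's reaction energy is a difference between the separate, relaxed molecules of the two sides: right-hand side less left-hand side; two reaction energies within 1.0 kcal/mol of each other are too close to call; otherwise the more negative one is named as the lower.

For the reaction energy at B3LYP/def2-SVP the calculation returns -61.2 kcal/mol for the acetoxy member and -56.8 kcal/mol for the methoxy member; the difference comes to 4.4 kcal/mol, and the lower value belongs to the acetoxy member.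

Taken at B3LYP-D3(BJ)/def2-SVP, the reaction energy is -68.0 kcal/mol in the acetoxy member's case and -62.7 kcal/mol in the methoxy member's; the two differ by 5.3 kcal/mol, with the acetoxy member the lower.

The difference, the methoxy member's reaction energy less the acetoxy member's, is itself a reaction energy: that of a formal exchange, the methoxy member's reaction run forwards and the acetoxy member's run backwards.

As the level changes, the acetoxy member's reaction energy shifts by -6.8 kcal/mol, the methoxy member's by -5.9 kcal/mol; that takes the difference from +4.4 kcal/mol to +5.3 kcal/mol: a change of 0.9 kcal/mol.

Within the class (603 counted pairs from 487 reactions), this change of level shifts a reaction energy by 7.7 kcal/mol and the difference within a pair by 0.8 kcal/mol, median sizes; in eight pairs out of ten the difference changes by at most 1.4 kcal/mol; a lower member is named at B3LYP/def2-SVP in 487 pairs; at B3LYP-D3(BJ)/def2-SVP that member stays lower in 442, gives way in 2, and the call is too close in 43; the pairs counted for the class include this pair.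

For one more pair from the class, take the difference as it stands at B3LYP/def2-SVP and use that value at B3LYP-D3(BJ)/def2-SVP: eight pairs out of ten stay within 1.4 kcal/mol; the ranking is kept in 442 of 487 ranked pairs; single reaction energies are shifted at least twice as much, 7.7 kcal/mol against 0.8 kcal/mol in the median; whether either level is right in itself, these counts do not say.

This pair: a change of 0.9 kcal/mol in the difference, within the 1.4 kcal/mol that covers eight pairs in ten; the ranking is the same both times: the acetoxy member lies lower at B3LYP/def2-SVP and at B3LYP-D3(BJ)/def2-SVP.

How often such an estimate holds was counted on some computed cases of the class; for further cases it may hold less often.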